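Start with the groups in `COC(=O)[C:9]1=[CH:6][CH:2]=[CH:8]C1.CCC[CH:3]=[O:4]>>CCC[C@H:3]1[C@:9]2(C(=O)OC)C[C@@H:8]([CH:2]=[CH:6]2)[O:4]1`. C9 carries the ester group and sits at one end of the diene, inside a five-membered ring. A methylene carbon joins C9 to C8, the other end of the diene. C6 and C2 are the two inner carbons, and each carries one hydrogen. On the other partner, C3 is an aldehyde carbon with a propyl chain and one hydrogen, and O4 is its oxygen.

The step drawn here, read from left to right, is a hetero-Diels-Alder reaction of a diene with a heterodienophile.

Reading the drawing, C9-C3 and C8-O4 are the new bonds. C3-O4 drops to a single bond, C9-C6 and C2-C8 drop to single bonds, and C6-C2 rises to a double bond. The saddle point between the two ends of the path is endo, with propyl as the reference group, and the reacting atoms form a ring of six atoms there.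

How high is the barrier of this step? And what does that one word cover: which kind of energy, counted from which starting point, at which level, in which medium? Each of those choices travels with the number, and here energies are given in electronic energy at ωB97M-V/def2-TZVP//B3LYP-D3(BJ)/def2-SVP in the gas phase and a barrier is counted from the separated molecules, unless something else is named. On that footing the calculation gives a 20.4 kcal/mol barrier in electronic energy above the separated molecules at ωB97M-V/def2-TZVP//B3LYP-D3(BJ)/def2-SVP in the gas phase.

Does that figure stay put when the method changes? With the saddle point and the minima on both sides kept as optimised at B3LYP-D3(BJ)/def2-SVP, the barrier in electronic energy above the separated molecules in the gas phase comes to 18.1 kcal/mol at B3LYP-D3(BJ)/def2-SVP, 21.5 kcal/mol at M06-2X/def2-TZVP, 15.1 kcal/mol at PBE0-D3(BJ)/def2-SVP, 20.2 kcal/mol at ωB97X-D/def2-SVP and 20.4 kcal/mol at ωB97M-V/def2-TZVP. Now set the other levels, one at a time, against the level that made the geometries. For the second figure in that line, in electronic energy in the gas phase, the change from B3LYP-D3(BJ)/def2-SVP to M06-2X/def2-TZVP//B3LYP-D3(BJ)/def2-SVP raises the barrier, counted from the separated molecules, by 3.4 kcal/mol. For the third, in electronic energy in the gas phase, the change from B3LYP-D3(BJ)/def2-SVP to PBE0-D3(BJ)/def2-SVP//B3LYP-D3(BJ)/def2-SVP lowers the barrier, counted from the separated molecules, by 3.0 kcal/mol. For the fourth, in electronic energy in the gas phase, the change from B3LYP-D3(BJ)/def2-SVP to ωB97X-D/def2-SVP//B3LYP-D3(BJ)/def2-SVP raises the barrier, counted from the separated molecules, by 2.1 kcal/mol.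

What about the surroundings? Two solvents come with two models each. With the first solvent, going from the gas phase to a conductor-like polarizable continuum model of toluene at B3LYP-D3(BJ)/def2-SVP, in electronic energy, moves the barrier, counted from the separated molecules, by 1.0 kcal/mol: the two values count as about the same. Under its second model, going from the gas phase to the SMD (solvation model based on density) continuum model of toluene at B3LYP-D3(BJ)/def2-SVP, in electronic energy, raises the barrier, counted from the separated molecules, by 1.9 kcal/mol. With the other solvent, going from the gas phase to a conductor-like polarizable continuum model of acetonitrile at B3LYP-D3(BJ)/def2-SVP, in electronic energy, raises the barrier, counted from the separated molecules, by 1.9 kcal/mol. Under its second model, going from the gas phase to the SMD (solvation model based on density) continuum model of acetonitrile at B3LYP-D3(BJ)/def2-SVP, in electronic energy, raises the barrier, counted from the separated molecules, by 2.3 kcal/mol.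

Where does the step lead? The path ends with a -3.8 kcal/mol reaction energy in electronic energy between the minima at the two ends of the path at ωB97M-V/def2-TZVP//B3LYP-D3(BJ)/def2-SVP in the gas phase. The step also has a 1.8 kcal/mol reaction energy in electronic energy between the minima at the two ends of the path at B3LYP-D3(BJ)/def2-SVP in the gas phase.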